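Bonds to make and break in `C[CH-:4]/[NH+:2]=[N:3]/N.O[CH3:8]>>C[CH:4]([NH:2][NH:3]N)[CH2:8]O`: C4-C8 forms, N3-H8 forms, C8-H8 breaks. Two new bonds, one lost. N2-N3 drops to a single bond as well: double on the left of the arrow, single on the right. C4-N2 is drawn single on both sides.

Now who is who, so I can find this again later. In `C[CH-:4]/[NH+:2]=[N:3]/N`, C4 carries the negative charge and a methyl group, and it is attached to N2, which carries the positive charge and one hydrogen. N3 is double-bonded to N2 and bears an amino group. The other molecule, `O[CH3:8]`, is methanol: C8 bears the hydroxyl group, and H8 is one of the hydrogens on C8. So H8 has to move from C8 to N3, and C8 has to end up on C4. In `C[CH:4]([CH2:8]O)[NH:2][NH:3]N` the three nitrogens form a chain of single bonds, and C4 carries the methyl group, the hydroxymethyl group and N2.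

All of this is one step, and the transition state has a ring of five reacting atoms: C4, N2, N3, H8 and C8.

Open questions for this step. How high is the transition state? Where on the path does it lie? Do the bonds change together or one after the other?

Conventions for these notes: barriers are counted from the complex of the two partners; unless something else is named they are given in electronic energy, in the gas phase, at B3LYP-D3(BJ)/def2-SVP. Also, the charges are IAO charges and the bond orders are of Wiberg's kind, in the IAO basis.

Now along the path. Things to watch: the gap between C4 and C8, and where H8 stands between C8 and N3. In the computed path, at 1% of the stretch of the path in which the bonds change the electronic energy at B3LYP-D3(BJ)/def2-SVP in the gas phase is 23.6 kcal/mol above the complex of the two partners, with C4-C8 at 2.71 Å (bond order 0.03), N3-H8 at 1.84 Å (0.07), C8-H8 at 1.09 Å (0.88).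

Next, the top of the climb. Where does the transition state lie? The transition state lies at 33% of the stretch of the path in which the bonds change. Look at the same three bonds there: at 33% of the stretch of the path in which the bonds change the electronic energy at B3LYP-D3(BJ)/def2-SVP in the gas phase is 47.3 kcal/mol above the complex of the two partners, with C4-C8 at 2.50 Å (bond order 0.30), N3-H8 at 1.22 Å (0.54), C8-H8 at 1.49 Å (0.39).

How high is that top? In the calculation, the climb comes out as a barrier of 47.3 kcal/mol in electronic energy above the complex of the two partners at B3LYP-D3(BJ)/def2-SVP in the gas phase. Beside it stands a barrier of 47.5 kcal/mol in electronic energy above the complex of the two partners at ωB97M-V/def2-TZVP//B3LYP-D3(BJ)/def2-SVP in the gas phase. As for its position, judged by how far the bond changes have come, the transition state is central.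

Now the other question: together, or one after the other? Along the path the bonds change in one stage. Where does each bond reach the middle of its change? C4-C8 reaches half of its change at 46% of the stretch of the path in which the bonds change. N3-H8 reaches half of its change at 31% of that stretch, and C8-H8 reaches half of its change at 31% of that stretch. And how do the bonds compare at the saddle point itself? At the transition state, C4-C8 is less advanced than N3-H8, and at the transition state, C4-C8 is less advanced than C8-H8.

Then one more look at the same three bonds, far along the stretch. At 96% of the stretch of the path in which the bonds change the electronic energy at B3LYP-D3(BJ)/def2-SVP in the gas phase is 9.6 kcal/mol above the complex of the two partners, with C4-C8 at 1.88 Å (bond order 0.85), N3-H8 at 1.02 Å (0.88), C8-H8 at 2.05 Å (0.02). At 96% of that stretch the path is not yet at its end: the energy there lies 31.1 kcal/mol above the minimum at the product end of the path. The path has a -21.5 kcal/mol reaction energy in electronic energy between the minima at the two ends of the path at B3LYP-D3(BJ)/def2-SVP in the gas phase. B3LYP-D3(BJ)/def2-SVP puts this step's reaction energy too high: on the same geometries ωB97M-V/def2-TZVP gives -28.8 kcal/mol.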